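`C=C[N:3]=[N+:6]=[N-:1].CN(C)[C:9]#[C:5]C`

Two bonds have to be made, N3-C5 and N1-C9, and the drawing marks none for breaking: `C=C[N:3]=[N+:6]=[N-:1].CN(C)[C:9]#[C:5]C>>C=C[n:3]1[n:6][n:1][c:9](N(C)C)[c:5]1C`. The azide `C=C[N:3]=[N+:6]=[N-:1]` is a chain of three nitrogens in a row, N3, N6 and N1, with a vinyl group on N3 and formal charges on N6 and N1. The alkyne `C[C:5]#[C:9]N(C)C` brings two carbons, C5 with a methyl group and C9 with a dimethylamino group. Those two ends differ, and the drawing joins N3 to the carbon with the methyl group and N1 to the carbon with the dimethylamino group. The product `C=C[n:3]1[n:6][n:1][c:9](N(C)C)[c:5]1C` holds a five-membered ring. The ring runs N3, N6, N1, C9, C5 and back to N3. The vinyl group stays on N3, and its carbon-carbon double bond is drawn alike on both sides. C5-C9 is a triple bond in the alkyne and a ring bond in the product. N6-N1 is drawn double in the azide and stands as a ring bond in the product too.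

The step drawn here, read from left to right, is a 1,3-dipolar cycloaddition of an azide to an alkyne.

For all that comes next, the level is B3LYP-D3(BJ)/def2-SVP in the gas phase, the energies are given in electronic energy and a barrier is counted from the complex of the two partners, unless something else is named. Bond orders are Wiberg bond orders in the IAO basis and charges are IAO charges. Anyone planning to make this ring wants a height for the climb, an energy for the whole step and the place of the top.

Where does the transition state lie? The transition state is reached at 30% of the stretch of the path in which the bonds change. And how far have the two new bonds come at that place? At the transition state the two forming bonds stand, on average, at 22% of their change in bond order; under 40% counts as early and over 60% as late, so it is early; the per cent of the stretch measures something else, the place on the way. For the atoms themselves, look at the pairs N3 and C5, N1 and C9: once 30% of the stretch of the path in which the bonds change lies behind, the electronic energy at B3LYP-D3(BJ)/def2-SVP in the gas phase has come to 23.4 kcal/mol above the complex of the two partners; N3-C5 measures 2.19 Å (bond order 0.27), N1-C9 measures 2.22 Å (0.28).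

How high is the climb to that top? The calculation finds a barrier of 23.4 kcal/mol at B3LYP-D3(BJ)/def2-SVP in the gas phase, in electronic energy, above the complex of the two partners. Beside it stands a barrier of 28.4 kcal/mol at ωB97M-V/def2-TZVP//B3LYP-D3(BJ)/def2-SVP in the gas phase, in electronic energy, above the complex of the two partners. Along the path the bonds change in one stage.

Turn once more to N3-C5 and N1-C9: once 97% of the stretch of the path in which the bonds change lies behind, the electronic energy at B3LYP-D3(BJ)/def2-SVP in the gas phase has come to 45.4 kcal/mol below the complex of the two partners; N3-C5 measures 1.50 Å (bond order 1.11), N1-C9 measures 1.42 Å (1.20). At 97% of that stretch the path is not yet at its end: the energy there lies 20.5 kcal/mol above the minimum at the product end of the path. The step as drawn comes with a reaction energy of -65.9 kcal/mol at B3LYP-D3(BJ)/def2-SVP in the gas phase, in electronic energy, between the minima at the two ends of the path.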